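Which bonds have to be broken and which have to be made in `COc1cccc([C:1]2=[CH:9][C@@H:5]3O[C@H:3]2[CH:6]=[CH:8]3)c1>>COc1cccc([C:1]#[CH:9])c1.o1[cH:5][cH:8][cH:6][cH:3]1`?

As drawn, from left to right, this step is a retro-Diels-Alder loss of an alkyne from a 7-oxanorbornadiene to a furan.

Two bonds have to break: C5-C9 and C3-C1. No pair of atoms that is unbonded in the reactant becomes bonded, and what has to be made is multiple bonding between atoms that are already neighbours.

To place these bonds, read the reactant. C3 and C5 are the two bridgehead carbons, each bearing one hydrogen, and the oxygen bridges them. Two carbon bridges of two atoms join them as well: one holds C1 and C9, the other C6 and C8. Each of these bridges has a double bond, C1-C9 in the one and C8-C6 in the other. C3 is bonded to C1 and C6, and C5 is bonded to C9 and C8. C1 carries the only substituent, a phenyl ring with a methoxy group meta to the point of attachment. C9, C6 and C8 each bear one hydrogen. A six-membered carbon ring runs through C1, C9, C5, C8, C6 and C3, and the oxygen spans it to make two five-membered rings.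

Cut C5-C9 and C3-C1, and C1 and C9 become a separate molecule in which C1-C9 rises to a triple bond. In the other fragment, C5-C8 and C6-C3 each rise to a double bond, and C8-C6 drops to a single bond. The new ring is the furan, with the oxygen still bonded to C3 and C5. The new alkyne has the aryl group on C1 and a terminal hydrogen on C9.

B3LYP-D3(BJ)/def2-SVP, gas phase, for energies, geometries and harmonic frequencies alike; in this class one molecule passes through the saddle point, and both barriers count from the reactant at its lowest located minimum.

Zero-point energy is what a molecule's vibrations keep at absolute zero; a barrier takes in its change from starting point to saddle point.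

A correction of -2.9 kcal/mol leads from 35.5 kcal/mol in electronic energy to 32.6 kcal/mol with zero-point energy.

Over 196 counted reactions of the class: a median of -2.9 kcal/mol, -3.4 kcal/mol to -2.3 kcal/mol for four in five.

Taking 2.9 kcal/mol off the electronic barrier of each of these reactions gave the one with zero-point energy to within 0.6 kcal/mol in at least four cases in five: the margin to keep.

Here: 32.6 kcal/mol with the median correction, 32.6 kcal/mol by the calculation: 0.0 kcal/mol apart, inside the margin.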